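The bonds we have to account for all stand in this reaction: `COc1ccc([C@:6]2(C)[CH:5]=[CH:9][O:8]2)cc1>>COc1ccc(/[C:6](C)=[CH:5]/[CH:9]=[O:8])cc1`. O8-C6 breaks. O8-C9 rises to a double bond, C5-C6 rises to a double bond, and C9-C5 drops to a single bond. All of these belong to one four-membered ring in the reactant, made of C6, C5, C9 and O8. C6 carries a methyl group and the para-methoxyphenyl group, while C5 and C9 carry one hydrogen each. In the product the ring is gone: C6, C5, C9 and O8 form an open chain with an aldehyde end at C9.

As drawn, from left to right, this step is a four-electron ring opening of a 2H-oxete.

We locate the saddle point and the minima on both sides at B3LYP-D3(BJ)/def2-SVP, and every other level is a single point on those geometries. What do we want to ask of the energies? How high is the barrier to opening this ring at each level? How far apart do the levels put it? And what is the reaction energy at each of them? The level is B3LYP-D3(BJ)/def2-SVP in the gas phase and the energies are given in electronic energy, unless something else is named; a barrier is counted from the reactant at its lowest located minimum.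

Let us take the basis set to begin with, and stay with the same functional. Set against B3LYP-D3(BJ)/def2-SVP, B3LYP-D3(BJ)/def2-TZVP//B3LYP-D3(BJ)/def2-SVP lowers the barrier, counted from the reactant at its lowest located minimum, by 2.9 kcal/mol, both in electronic energy in the gas phase. Now we take a second functional on that same basis set. Set against B3LYP-D3(BJ)/def2-SVP, ωB97X-D/def2-TZVP//B3LYP-D3(BJ)/def2-SVP raises the barrier, counted from the reactant at its lowest located minimum, by 3.9 kcal/mol, both in electronic energy in the gas phase. With both shifts on the board, we write down the barriers themselves, in the same order of levels. The barrier in electronic energy above the reactant at its lowest located minimum in the gas phase, always with the saddle point and the minima on both sides as optimised at B3LYP-D3(BJ)/def2-SVP, comes to 16.8 kcal/mol at B3LYP-D3(BJ)/def2-SVP, 13.9 kcal/mol at B3LYP-D3(BJ)/def2-TZVP and 20.7 kcal/mol at ωB97X-D/def2-TZVP.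

That leaves the other end of the step, the open chain `COc1ccc(/C(C)=C/C=O)cc1` set against the ring `COc1ccc([C@]2(C)C=CO2)cc1`. We start from the level of the geometries, where the calculation has a reaction energy in electronic energy between the separate, relaxed molecules of the two sides at B3LYP-D3(BJ)/def2-SVP in the gas phase that comes to -30.7 kcal/mol. The next line on the board holds a reaction energy in electronic energy between the separate, relaxed molecules of the two sides at B3LYP-D3(BJ)/def2-TZVP//B3LYP-D3(BJ)/def2-SVP in the gas phase that comes to -31.4 kcal/mol. The last line holds a reaction energy in electronic energy between the separate, relaxed molecules of the two sides at ωB97X-D/def2-TZVP//B3LYP-D3(BJ)/def2-SVP in the gas phase that comes to -25.9 kcal/mol.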